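The left-hand side of `COC[C:9]1=[C:2](F)[C:6](=[O:10])[C:8](=[O:3])[O:4]1>>COC[C:9]([C:2](F)=[C:6]=[O:10])=[O:4].[C-:8]#[O+:3]` is a five-membered ring made up of C9, C2, C6, C8 and O4. C9 carries the methoxymethyl group, C2 carries a fluorine, and these two carbons share the ring double bond. Next to C2 stands C6, a carbonyl carbon with O10, and next to that stands C8, a second carbonyl carbon with O3. O4 closes the ring between C8 and C9.

The step drawn here, read from left to right, is a loss of carbon monoxide from a furan-2,3-dione to an alpha-oxoketene.

As drawn, two bonds break, O4-C8 and C8-C6, and C8 is the atom common to both. C8 departs with O3 as carbon monoxide, `[C-]#[O+]`. The remainder, `COC[C:9]([C:2](F)=[C:6]=[O:10])=[O:4]`, is an open chain. In that chain O4-C9 rises to a double bond, C2-C9 drops to a single bond and C6-C2 rises to a double bond; in the carbon monoxide C8-O3 rises to a triple bond. C9 with O4 is now a ketone, and C6 with O10 is the ketene end. The fluorine stays on C2 and the methoxymethyl group stays on C9. The drawing fixes which bonds go, and it leaves open how high the path climbs and in what sequence the ring comes apart.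

By bond order is meant the Wiberg bond order in the IAO basis. Unless the sentence names something else, read every energy as electronic energy at B3LYP-D3(BJ)/def2-SVP in the gas phase and every barrier as measured from the minimum at the reactant end of the path. The two bonds to look at along the path are O4-C8 and C8-C6, both of them in the ring. Once 1% of the stretch of the path in which the bonds change lies behind, the electronic energy at B3LYP-D3(BJ)/def2-SVP in the gas phase has come to 6.3 kcal/mol above the minimum at the reactant end of the path; O4-C8 measures 1.46 Å (bond order 0.89), C8-C6 measures 1.60 Å (0.84).

Where does the transition state lie? The transition state is reached at 57% of the stretch of the path in which the bonds change. The two breaking bonds have made 75% of their change in bond order at the transition state, on average: by that measure (under 40% early, over 60% late) it is late; where it lies on the way, in per cent of the stretch, is another measure.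

How high is that saddle point? The climb to it comes out as a barrier that comes to 29.6 kcal/mol in electronic energy above the minimum at the reactant end of the path at B3LYP-D3(BJ)/def2-SVP in the gas phase. Repeating the energy with a second functional gives a barrier that comes to 29.5 kcal/mol in electronic energy above the minimum at the reactant end of the path at ωB97M-V/def2-TZVP//B3LYP-D3(BJ)/def2-SVP in the gas phase.

Do O4-C8 and C8-C6 change together, or one after the other? Along the path C8-C6 lags behind O4-C8. In the calculation, O4-C8 has made half of its change by 23% of the stretch of the path in which the bonds change, whereas C8-C6 has made half of its change by 46% of that stretch. O4-C8 is further along than C8-C6 at the transition state. The path runs in one stage.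

The bonds to read once more are O4-C8 and C8-C6, now on the far side of the saddle point. Once 100% of the stretch of the path in which the bonds change lies behind, the electronic energy at B3LYP-D3(BJ)/def2-SVP in the gas phase has come to 27.3 kcal/mol above the minimum at the reactant end of the path; O4-C8 measures 2.53 Å (bond order 0.06), C8-C6 measures 2.73 Å (0.05).

From the point at 100% of that stretch the energy has 3.7 kcal/mol yet to fall to the minimum at the product end of the path. The step as a whole has a reaction energy of 23.6 kcal/mol in electronic energy between the minima at the two ends of the path at B3LYP-D3(BJ)/def2-SVP in the gas phase.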